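Bonds made and broken, read by their atom labels off the drawing: `C[C:6]1=[C:5](c2cccc(Cl)c2)[O:4][C:9](=[O:3])[C:7]1=[O:10]>>C[C:6]([C:5](c1cccc(Cl)c1)=[O:4])=[C:7]=[O:10].[C-:9]#[O+:3]`. The step drawn here, read from left to right, is a loss of carbon monoxide from a furan-2,3-dione to an alpha-oxoketene.

No bond is drawn forming between atoms that start apart: O4-C9 and C9-C7 break, and every other change is one of bond order between neighbours. Take the reactant. Its five-membered ring runs C5, O4, C9, C7, C6 and back to C5, so it holds four carbons and one oxygen. O4 is the ring oxygen, bonded to C5 and C9. C9 carries O3 outside the ring by a double bond, and C7 carries O10 the same way, which makes C9 and C7 two neighbouring carbonyl carbons, with C9 standing between O4 and C7. C6 and C5 share the ring double bond. C6 bears a methyl group. C5 bears a chlorophenyl ring, with the chlorine meta to the carbon attached to C5. Neither substituent's bond is among those that change.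

Two bonds break, O4-C9 and C9-C7, and C9 departs with O3 as a separate molecule. In that molecule C9-O3 is a triple bond, with the formal negative charge on C9 and the formal positive charge on O3. The ring is gone. In the open chain O4-C5 rises to a double bond, C6-C5 drops to a single bond and C7-C6 rises to a double bond. C5 is now a ketone carbon bearing the aryl ring; C6 bears the methyl group and is doubly bonded to C7; C7-O10 is drawn double on both sides.

Gas phase, electronic energies, barriers from the reactant at its lowest located minimum; the geometries come from B3LYP-D3(BJ)/def2-SVP. 36.1 kcal/mol at B3LYP/def2-SVP, 35.4 kcal/mol at B3LYP-D3(BJ)/def2-SVP: this step's barrier moves by -0.7 kcal/mol between the two. That move has a median of -0.5 kcal/mol in its class (219 steps computed alike) and runs from -1.0 kcal/mol to -0.2 kcal/mol in eight of ten: this step lies inside that span. A small median move, -0.5 kcal/mol: on a next step of this class computed alike allow for 0.5 kcal/mol around the barrier at B3LYP/def2-SVP with the median added: so near the sum came to the barrier at B3LYP-D3(BJ)/def2-SVP in eight of ten or more of these steps. Held against this step: the sum, 35.6 kcal/mol, lies 0.2 kcal/mol from the barrier at B3LYP-D3(BJ)/def2-SVP, 35.4 kcal/mol: inside the allowance.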